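The methoxy member: `CO[C@@H]1[C@@H](C#N)[C@H:8]2[C:1](=O)[O:7][C@@H:6]1[CH:5]=[CH:4]2>>O=[C:1]=[O:7].CO[C@@H]1[C@@H](C#N)[CH:8]=[CH:4][CH:5]=[CH:6]1`

The chloro member: `N#C[C@@H]1[C@@H](Cl)[C@H:6]2[CH:5]=[CH:4][C@@H:8]1[C:1](=O)[O:7]2>>O=[C:1]=[O:7].N#C[C@@H]1[C@@H](Cl)[CH:6]=[CH:5][CH:4]=[CH:8]1`

Each of the two reactions drawn here, read from left to right, is a retro-Diels-Alder loss of carbon dioxide from the bicyclic adduct of a 2-pyrone and an alkene.

Same in both: a bicyclic lactone with three bridges between the bridgehead carbons C8 and C6. One bridge is the lactone unit, the carbonyl carbon C1 and the ring oxygen O7, with C8 bonded to C1 and C6 bonded to O7. The second bridge is the alkene, with C4 on C8 and C5 on C6. The third is a saturated two-carbon bridge, and in both members the cyano group sits on its carbon bonded to C8. The drawn change is also shared: C8-C1 and C6-O7 break, and no bond forms between atoms that were apart. Among the bonds that stay, C8-C4 rises to a double bond, C5-C6 rises to a double bond, C4-C5 drops to a single bond, and O7-C1 rises to a double bond. The one changed group sits on the other saturated carbon: a methoxy group in the methoxy member, a chlorine atom in the chloro member. That carbon is no reacting atom itself; it is next to C6. Products: carbon dioxide, built from C1, O7 and the carbonyl oxygen, and a cyclohexadiene ring carrying the cyano group and the changed group on its two neighbouring saturated carbons.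

The level and the medium stay the same throughout: B3LYP-D3(BJ)/def2-SVP, in the gas phase; no lower barrier is named where the two lie within 1.0 kcal/mol; a barrier means, for both members, the height above the reactant at its lowest located minimum; each structure is optimised at B3LYP-D3(BJ)/def2-SVP, and the harmonic frequencies are computed on it at the same level; 298.15 K and 1 atm, ideal gas, are the conditions of the free energies.

The barriers in electronic energy are 33.7 kcal/mol for the methoxy member and 32.5 kcal/mol for the chloro member; the chloro member's is the lower by 1.2 kcal/mol.

The methoxy member comes to a barrier of 30.3 kcal/mol in free energy, the chloro member to one of 29.5 kcal/mol; the gap, 0.8 kcal/mol, is too close to call.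

The methoxy member's barrier moves by -3.4 kcal/mol from electronic energy to free energy, the chloro member's by -3.0 kcal/mol; with its sign, as the chloro member's barrier less the methoxy member's, the gap reads -1.2 kcal/mol and then -0.8 kcal/mol: a move of 0.4 kcal/mol.

With 115 pairs of 117 reactions of this class counted, the sizes of the moves have these medians: 3.1 kcal/mol for a barrier, 0.2 kcal/mol for a gap; for eight of ten gaps the move is 0.3 kcal/mol or less; the order that is called in electronic energy, in 26 pairs, stands in free energy in 21, is turned round in none and is too close to call in 5; this pair is among those counted.

For a further pair of this class, what the gap is in electronic energy serves as the estimate in free energy, and eight of ten stay within 0.3 kcal/mol of that; the barriers themselves move at least twice as far: 3.1 kcal/mol in the median against 0.2 kcal/mol; these numbers are on the change of the kind of energy alone, not on how true the harmonic treatment is.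

For this pair the gap's move is 0.4 kcal/mol: beyond the 0.3 kcal/mol that covers eight cases of ten; the chloro member has the lower barrier in electronic energy; in free energy the two are too close to call.

How often such an estimate holds was counted on some computed cases of the class; for further cases it may hold less often.

Outside that comparison, on the same geometries, the more reliable ωB97M-V/def2-TZVP gives electronic barriers of 40.7 kcal/mol for the methoxy member and 39.8 kcal/mol for the chloro member.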